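Let us begin at the reactant end of the path, with the structure on the board and every bond as drawn there. We write the whole step out at once: `CC(=O)c1ccc([C:7]#[N+:6][CH-:2][C:1](C#N)=[CH2:3])cc1>>CC(=O)c1ccc([C:7]2=[N:6][CH:2]=[C:1](C#N)[CH2:3]2)cc1`. As drawn, from left to right, this step is a 1,5-electrocyclisation of a C-vinyl nitrile ylide.

We walk along the left-hand side. C7 carries a benzene ring, and that ring has an acetyl group para to C7. C7 is joined to N6 by a triple bond, and N6 has the formal positive charge. N6 is joined to C2 by a single bond, and C2 has the formal negative charge and one hydrogen. C2 is joined to C1 by a single bond. C1 carries the cyano group and is joined to C3, a methylene end, by a double bond. The chain of atoms runs C7, N6, C2, C1, C3, and its two ends are the atoms we want to watch.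

Now the right-hand side. The formal charges are gone. The product holds a ring of five atoms, with a nitrogen in it. C7-C3 forms, and that is the one new bond in the drawing. C7-N6 is a double bond here. C2-C1 rises to a double bond, and C1-C3 drops to a single bond. The acetyl group and the cyano group stand on the right as they stand on the left.

That gives us plenty to ask, and we take each question where the path reaches it. One note on the numbers to come: the setting, unless another is named: electronic energy, B3LYP-D3(BJ)/def2-SVP, the gas phase, with a barrier measured from the minimum at the reactant end of the path. Bond orders are Wiberg bond orders in the IAO basis.

We look at the pair C7 and C3. 1% into the stretch of the path in which the bonds change, the electronic energy at B3LYP-D3(BJ)/def2-SVP in the gas phase stands at 7.8 kcal/mol above the minimum at the reactant end of the path; C7-C3 is 2.76 Å long (bond order 0.15).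

How high is the barrier? The calculation finds a barrier that comes to 10.6 kcal/mol in electronic energy above the minimum at the reactant end of the path at B3LYP-D3(BJ)/def2-SVP in the gas phase. Beside it stands a barrier that comes to 8.6 kcal/mol in electronic energy above the minimum at the reactant end of the path at ωB97M-V/def2-TZVP//B3LYP-D3(BJ)/def2-SVP in the gas phase.

Where does the transition state lie? The transition state is reached at 28% of the stretch of the path in which the bonds change. And how far has the bond change come there? Judged by how far the bond change has come at the transition state, 24% (under 40% early, over 60% late), the transition state is early; the per cent of the stretch says where it lies on the way, which is another measure.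

At what point of the path does C7-C3 pass the middle of its change? C7-C3 has made half of its change by 48% of the stretch of the path in which the bonds change.

We turn to C7 and C3 once more, on the far side of the saddle point. 50% into the stretch of the path in which the bonds change, the electronic energy at B3LYP-D3(BJ)/def2-SVP in the gas phase stands at 5.7 kcal/mol above the minimum at the reactant end of the path; C7-C3 is 2.21 Å long (bond order 0.59).

From the point at 50% of that stretch the energy has 52.6 kcal/mol yet to fall to the minimum at the product end of the path. For the whole step we have a reaction energy that comes to -46.9 kcal/mol in electronic energy between the minima at the two ends of the path at B3LYP-D3(BJ)/def2-SVP in the gas phase. With the geometries unchanged, a better level, ωB97M-V/def2-TZVP, gives this step a reaction energy of -54.1 kcal/mol.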